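The forecaster thought at once of a formyl group changing its seat. In `C=[CH:3]/[C:5](N)=[N:4]\[CH:1]=O` the formyl carbon C1 hangs on the nitrogen N4, N4 is doubly bonded to C5, and C5 carries an amino group and the vinyl carbon C3. The products are `N[C:5]#[N:4]` and `C=[CH:3][CH:1]=O`. Reading one side against the other, C1-C3 forms, C5-C3 breaks and C1-N4 breaks. The atoms C1, N4, C5 and C3 are the ones that take part, and they close a ring of four atoms at the transition state.

How high would such a climb be? The forecaster reasoned that a thermal shift through four centres is an awkward arrangement with poorly matched orbital phases, so the barrier should be high. It thought that the carbonyl group on C1 and the lone pair developing on N4 could ease the migration. It reasoned that the amino group on C5 would steady positive character there as the cyano group takes shape. Against that, the forecaster judged that giving up a carbon-carbon and a carbon-nitrogen single bond in one motion should remain costly.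

Where along the path would the saddle point lie? The forecaster assumed that the making of the new bond and the two cleavages would run roughly evenly, so the transition state should be central.

What of the distances? The forecaster pictured C1-C3 as long but clearly engaged, because the acyl carbon would have to bridge between N4 and C3 across the small ring. It expected C5-C3 to be stretched past a single bond without having come apart, since the cyano bond would be only partly made at that point.

Now the calculation, beginning with the geometry. The new bond comes out in the optimised saddle point as a C1-C3 distance of 1.74 Å at the transition state, on its way to a C1-C3 distance of 1.47 Å at the product end of the path. On this length, the blind forecast of 2.10 Å for C1-C3 at the transition state came out 0.36 Å too long.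

The next question is the carbon-carbon bond that is given up. It starts from a C5-C3 distance of 1.49 Å at the reactant end of the path, and the saddle point has a C5-C3 distance of 1.85 Å at the transition state. The forecast of 1.95 Å for C5-C3 came out 0.10 Å too long, which counts as a hit.

The third bond of the ring is the one between the formyl carbon and the nitrogen. The calculation finds a C1-N4 distance of 1.38 Å at the reactant end of the path and a C1-N4 distance of 1.77 Å at the transition state.

How far has each bond come in electronic terms? A word on conventions is needed here: the charges are IAO charges and the bond orders are of Wiberg's kind, in the IAO basis. Read in this way, C1-C3 has made 58% of its change in bond order at the transition state, and C5-C3 has made 56% of its change in bond order. For the bond to nitrogen, C1-N4 has made 55% of its change in bond order. The fourth side of the ring appears as C5-N4 with a bond order of 2.05. The evenness of the changes is expressed by a synchronicity of 0.99 at the transition state, and the path has a single stage. As to the place of the saddle point on the path, the blind forecast that the transition state would be central holds: the transition state is central.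

Do the four ring atoms change their charges on the way? Computed for the two carbons of the new bond are 0.31 e on C1 at the reactant end of the path and -0.17 e on C3. At the saddle point these atoms carry 0.30 e on C1 at the transition state and -0.22 e on C3.

That leaves the energies, and for them the level is B3LYP-D3(BJ)/def2-SVP in the gas phase and the energies are given in electronic energy, unless something else is named; a barrier is counted from the minimum at the reactant end of the path. The fragmentation as a whole has a 19.9 kcal/mol reaction energy in electronic energy between the minima at the two ends of the path at B3LYP-D3(BJ)/def2-SVP in the gas phase. Two other functionals were tried on the same geometries: one gives a 91.9 kcal/mol barrier in electronic energy above the minimum at the reactant end of the path at M06-2X/def2-TZVP//B3LYP-D3(BJ)/def2-SVP in the gas phase, the other a 92.5 kcal/mol barrier in electronic energy above the minimum at the reactant end of the path at ωB97M-V/def2-TZVP//B3LYP-D3(BJ)/def2-SVP in the gas phase. The level of the geometry itself yields a 92.5 kcal/mol barrier in electronic energy above the minimum at the reactant end of the path at B3LYP-D3(BJ)/def2-SVP in the gas phase. The blind forecast of 52.0 kcal/mol for the barrier in electronic energy above the minimum at the reactant end of the path at B3LYP-D3(BJ)/def2-SVP in the gas phase came out 40.5 kcal/mol too low.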